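The forecaster could see the structures, the bonds that change, the level and the medium, and it could see no number from the calculation. The reaction it faced is `C1CC1[N+:6](=[CH2:5])[O-:2].Fc1cc(F)cc([C:1]#[CH:7])c1>>Fc1cc(F)cc([C:1]2=[CH:7][CH2:5][N:6](C3CC3)[O:2]2)c1`.

As drawn, from left to right, this step is a 1,3-dipolar cycloaddition of a nitrone to an alkyne.

Partner A is `[CH2:5]=[N+:6]([O-:2])C1CC1`, which bears O2, C5 and N6, and partner B is `[CH:7]#[C:1]c1cc(F)cc(F)c1`, which bears C1 and C7.

What can be read off the drawing? In partner A, N6 carries the cyclopropyl group and stands between C5 and O2. C5 is a methylene end, double-bonded to N6, while N6 bears the formal positive charge and O2 the formal negative one. In partner B, C1 carries the difluorophenyl ring and is triple-bonded to C7, the terminal carbon, which bears one hydrogen. Two bonds form, C5-C7 and O2-C1, and they close a ring of five atoms: C1, C7, C5, N6 and O2. C5-N6 drops to a single bond, and C7-C1 drops to a double bond.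

What would someone expect from this alone? The forecaster mistook C5 for the more nucleophilic end of partner A, which in a nitrone is the oxygen, and reasoned that C7 would be the less encumbered end of partner B. It expected O2 to approach a substituted carbon beside an aryl ring, and it thought C5-C7 should stand the shorter of the two new bonds at the saddle point.

For the height of the barrier, the forecaster reasoned that an alkyne would be a reluctant partner for a nitrone, with a rigid linear shape that must bend at the aryl-bearing carbon. It thought the fluorinated ring would offer limited activation. It thought the cyclopropyl group would act as a weak donor and help partner A. The forecaster judged the barrier from the complex of the two partners upward. The forecaster pictured long new bonds and a moderately bent alkyne at the saddle point. It concluded that the transition state would be central.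

What does the saddle point look like? The calculation locates one with a single imaginary frequency of 406i cm-1. At the transition state the reacting atoms form a ring of five atoms. Along the path the bonds change in one stage. Of the stretching of the two forming bonds in the imaginary mode, C5-C7 makes up 84%.

How long are the two new bonds there? The optimised structure has C5-C7 at 2.06 Å at the transition state. The forecast of 2.15 Å for C5-C7 proved 0.09 Å too long, which counts as a hit. For the carbon-oxygen bond, the same structure has O2-C1 at 2.35 Å. The forecast of 2.35 Å for O2-C1 proved exactly right, which counts as a hit. The finished ring carries C5-C7 at 1.50 Å at the product end of the path and O2-C1 at 1.37 Å.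

How far have the bonds come at the saddle point? By bond order is meant the Wiberg bond order in the IAO basis, by charge the IAO charge, at B3LYP-D3(BJ)/def2-SVP. The computed structure has C5-C7 with a bond order of 0.41 at the transition state and O2-C1 with a bond order of 0.21. Among the bonds of the two partners stand C5-N6 with a bond order of 1.35, C7-C1 with a bond order of 2.45 and N6-O2 with a bond order of 1.27. C5-C7 has covered 40% of the way to its product bond order, and O2-C1 has covered 20% of the way to its product bond order. Along the path O2-C1 lags behind C5-C7. The two forming bonds have made 30% of their change in bond order on average at the transition state. The blind forecast that the transition state would be central does not hold: the transition state is early.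

Now the energies. The setting, unless another is named: electronic energy, ωB97M-V/def2-TZVP//B3LYP-D3(BJ)/def2-SVP, the gas phase, with a barrier measured from the complex of the two partners.

Which pair of frontier orbitals faces each other across the narrow gap? Partner A brings the HOMO of partner A at -6.1 eV at B3LYP-D3(BJ)/def2-SVP and the LUMO of partner A at -0.7 eV at B3LYP-D3(BJ)/def2-SVP. Partner B brings the HOMO of partner B at -7.0 eV at B3LYP-D3(BJ)/def2-SVP and the LUMO of partner B at -1.6 eV at B3LYP-D3(BJ)/def2-SVP. The gap from the HOMO of partner A to the LUMO of partner B at B3LYP-D3(BJ)/def2-SVP, 4.6 eV, is smaller than the gap from the HOMO of partner B to the LUMO of partner A at B3LYP-D3(BJ)/def2-SVP, 6.2 eV. In the calculation, partner A has given up 0.07 e of charge at the transition state, and partner B has taken up 0.07 e of charge at the transition state.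

What does the deformation of each partner cost? The electronic distortion energy of partner B at B3LYP-D3(BJ)/def2-SVP in the gas phase, 8.9 kcal/mol, is smaller than that of partner A, 11.1 kcal/mol. Against this stands an electronic interaction energy of -13.8 kcal/mol between the two distorted partners at the transition state at B3LYP-D3(BJ)/def2-SVP in the gas phase.

What lies between the two ends of the path? Over the whole step comes a reaction energy of -44.4 kcal/mol at ωB97M-V/def2-TZVP//B3LYP-D3(BJ)/def2-SVP in the gas phase, in electronic energy, between the minima at the two ends of the path.

How high is the pass itself? One figure from the calculation is a 6.3 kcal/mol barrier at B3LYP-D3(BJ)/def2-SVP in the gas phase, in electronic energy, above the separated molecules. Beside it stands a 17.5 kcal/mol barrier at ωB97M-V/def2-TZVP//B3LYP-D3(BJ)/def2-SVP in the gas phase, in electronic energy, above the complex of the two partners. The blind forecast of 16.0 kcal/mol for the barrier in electronic energy above the complex of the two partners at ωB97M-V/def2-TZVP//B3LYP-D3(BJ)/def2-SVP in the gas phase proved 1.5 kcal/mol too low, which counts as a hit.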